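How high is the barrier when `[CH2:2]=[C:1]([CH2:9][O:5][C:7]#[N:3])C(C)(C)C` turns into `C=C(CN=C=O)C(C)(C)C`, and how much does that number depend on the level of theory?

Let us start with the bonds that have to be made and broken. N3-C2 forms and O5-C9 breaks, so the nitrogen N3 ends up on the methylene carbon C2 and the oxygen O5 leaves the methylene carbon C9. In the same step, C9-C1 rises to a double bond, C1-C2 drops to a single bond and C7-O5 rises to a double bond. N3 is joined to C7 by a triple bond in the reactant and by a double bond in the product. C1 keeps its tert-butyl group throughout.

At the saddle point the reacting atoms C1, C2, N3, C7, O5 and C9 form a ring of six atoms. The saddle point and the minima on both sides were optimised at B3LYP-D3(BJ)/def2-SVP. Every other level here is a single point on those structures.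

That leaves some open questions. What happens to the barrier when the basis set is changed and B3LYP-D3(BJ)/def2-TZVP is used on those structures? What happens with ωB97X-D/def2-TZVP, which has another functional and another basis set? And how high is the barrier itself at each level?

One convention for the numbers: what follows is electronic energy at B3LYP-D3(BJ)/def2-SVP in the gas phase wherever nothing else is named, with each barrier counted from the reactant at its lowest located minimum. Begin with the change of basis set: in electronic energy in the gas phase, the change from B3LYP-D3(BJ)/def2-SVP to B3LYP-D3(BJ)/def2-TZVP//B3LYP-D3(BJ)/def2-SVP lowers the barrier, counted from the reactant at its lowest located minimum, by 2.3 kcal/mol. Next comes the second change of level: in electronic energy in the gas phase, the change from B3LYP-D3(BJ)/def2-SVP to ωB97X-D/def2-TZVP//B3LYP-D3(BJ)/def2-SVP raises the barrier, counted from the reactant at its lowest located minimum, by 4.1 kcal/mol.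

With the shifts in hand, we can turn to the barriers themselves. For this saddle point, keeping the structures of the saddle point and of the minima on both sides as B3LYP-D3(BJ)/def2-SVP gave them, the barrier in electronic energy above the reactant at its lowest located minimum in the gas phase is 14.9 kcal/mol at B3LYP-D3(BJ)/def2-SVP, 12.6 kcal/mol at B3LYP-D3(BJ)/def2-TZVP and 19.0 kcal/mol at ωB97X-D/def2-TZVP.

Now the other end of the step, the product set against the reactant. Starting again from the level of the geometry, the step has a reaction energy in electronic energy between the separate, relaxed molecules of the two sides at B3LYP-D3(BJ)/def2-SVP in the gas phase that comes to -29.8 kcal/mol. With the basis set changed, the calculation arrives at a reaction energy in electronic energy between the separate, relaxed molecules of the two sides at B3LYP-D3(BJ)/def2-TZVP//B3LYP-D3(BJ)/def2-SVP in the gas phase that comes to -28.0 kcal/mol. The remaining level gives a reaction energy in electronic energy between the separate, relaxed molecules of the two sides at ωB97X-D/def2-TZVP//B3LYP-D3(BJ)/def2-SVP in the gas phase that comes to -28.6 kcal/mol.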